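`[CH:6]#[N+:2][CH2-:7].CC(=O)OCC[C:5]#[CH:3]`

Two bonds have to be made, C6-C5 and C7-C3, and none has to be broken, as you can read off the reaction as drawn: `[CH:6]#[N+:2][CH2-:7].CC(=O)OCC[C:5]#[CH:3]>>CC(=O)OCC[C:5]1=[CH:3][CH2:7][N:2]=[CH:6]1`. As drawn, from left to right, this step is a 1,3-dipolar cycloaddition of a nitrile ylide to an alkyne.

What do you have on the left? The ylide is a chain of three heavy atoms. C6 carries one hydrogen and a triple bond to N2, N2 carries the formal plus charge, and C7 is a methylene end with the formal minus charge. The alkyne is a terminal one: C3 carries one hydrogen, and C5 carries a chain of two methylene groups that ends at the oxygen of an acetate ester. Where does each end of the ylide attach? C6 bonds to C5, the alkyne carbon with the chain, and C7 bonds to C3, the alkyne carbon with the hydrogen. What is new on the right? A five-membered ring of C5, C3, C7, N2 and C6, with no formal charges. C5-C3 is a double bond in that ring, and the link between N2 and C6 is a double bond too. C5 now bears the chain and two ring bonds, C3 and C6 one hydrogen each, and C7 two hydrogens.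

Geometries from B3LYP-D3(BJ)/def2-SVP; on them electronic energies in the gas phase, barriers from the separated molecules. The barrier of this step: 12.1 kcal/mol at B3LYP/def2-SVP; 6.9 kcal/mol at B3LYP-D3(BJ)/def2-SVP; the move, -5.2 kcal/mol. That move has a median of -6.3 kcal/mol in its class (143 steps computed alike) and runs from -9.1 kcal/mol to -5.2 kcal/mol in eight of ten: this step lies at the upper edge of that span. For a next step computed alike expect the barrier at B3LYP-D3(BJ)/def2-SVP within 2.8 kcal/mol of its barrier at B3LYP/def2-SVP plus the class's median: in the class itself that held for eight of ten or more of the steps. For this step the sum of 12.1 kcal/mol and the median is 5.8 kcal/mol; the barrier at B3LYP-D3(BJ)/def2-SVP is 6.9 kcal/mol, 1.1 kcal/mol away, within the allowance; without the median the distance is 5.2 kcal/mol. The 143 steps counted do not include this step.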